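`CO[C@@]1(C)C[C@@H:7]2[CH:1]=[N:9][C@@:3]1(C)[N:5]=[N:4]2`

Let us start with what we can read off the drawing. C3 carries a methyl group and is bonded to N9, to N5 and to the ring carbon with the methoxy group. C7 carries one hydrogen and is bonded to N4, to C1 and to a ring methylene. N4 and N5 share a double bond, and that pair of nitrogens bridges C3 and C7. C1 and N9 share the imine double bond.

We write the step on the board: `CO[C@@]1(C)C[C@@H:7]2[CH:1]=[N:9][C@@:3]1(C)[N:5]=[N:4]2>>CO[C@@]1(C)C[CH:7]=[CH:1][N:9]=[C:3]1C.[N:4]#[N:5]`. As drawn, from left to right, this step is a retro-Diels-Alder loss of dinitrogen from the bicyclic adduct of an azine and an alkene. Two bonds break, C3-N5 and N4-C7, and the two nitrogens leave as dinitrogen. In the drawn product, C7 and C1 share a double bond, and so do C3 and N9, while C1-N9 has dropped to a single bond.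

What would we expect from the structures alone? The forecaster reasoned that the stability of the triple bond in dinitrogen and the conjugation gained in the ring would keep the barrier moderate. The forecaster reasoned that the methyl group and the lone pair on N9 would ease the stretching of C3-N5, and it judged C7 a less favourable site for rupture. It expected C3-N5 to run ahead of N4-C7. The forecaster reasoned that a strongly exothermic step would bring the transition state forward and that two bonds to lengthen and a ring to planarize would hold it back, so it judged the transition state central. It expected a single stage with no intermediate.

Now we walk along the path in the calculation. The level is B3LYP-D3(BJ)/def2-SVP in the gas phase and the energies are given in electronic energy, unless something else is named; a barrier is counted from the minimum at the reactant end of the path. By bond order is meant the Wiberg bond order in the IAO basis, by charge the IAO charge.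

Where does the transition state lie? The transition state comes at 25% of the stretch of the path in which the bonds change. We watch C3-N5 and N4-C7 there: at 25% of the stretch of the path in which the bonds change the electronic energy at B3LYP-D3(BJ)/def2-SVP in the gas phase is 6.2 kcal/mol above the minimum at the reactant end of the path, with C3-N5 at 1.79 Å (bond order 0.59), N4-C7 at 1.84 Å (0.57).

For the climb to this point the calculation finds a barrier in electronic energy above the minimum at the reactant end of the path at ωB97M-V/def2-TZVP//B3LYP-D3(BJ)/def2-SVP in the gas phase that comes to 9.5 kcal/mol, and next to it a barrier in electronic energy above the minimum at the reactant end of the path at B3LYP-D3(BJ)/def2-SVP in the gas phase that comes to 6.2 kcal/mol. As to the height, the blind forecast of 22.0 kcal/mol for the barrier in electronic energy above the minimum at the reactant end of the path at B3LYP-D3(BJ)/def2-SVP in the gas phase lies 15.8 kcal/mol over the calculated value. The blind forecast that the transition state would be central does not hold: the two breaking bonds have made 37% of their change in bond order at the transition state, on average: by that measure (under 40% early, over 60% late) it is early; where it lies on the way, in per cent of the stretch, is another measure.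

Do C3-N5 and N4-C7 change together or one after the other? At the transition state, N4-C7 and C3-N5 are about equally far along. Along the path, C3-N5 is half changed at 35% of the stretch of the path in which the bonds change, and N4-C7 is half changed at 33% of that stretch. On the matter of sequence, the blind forecast that C3-N5 would change before N4-C7 along the path stays open: the calculation does not settle it. The forecast that the path would run in one stage holds: the path has a single stage.

Then we look again at C3-N5 and N4-C7: at 99% of the stretch of the path in which the bonds change the electronic energy at B3LYP-D3(BJ)/def2-SVP in the gas phase is 23.5 kcal/mol below the minimum at the reactant end of the path, with C3-N5 at 2.43 Å (bond order 0.05), N4-C7 at 2.58 Å (0.05).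

At 99% of that stretch the path is not yet at its end: the energy there lies 12.3 kcal/mol above the minimum at the product end of the path. For the whole step the calculation finds a -35.8 kcal/mol reaction energy in electronic energy between the minima at the two ends of the path at B3LYP-D3(BJ)/def2-SVP in the gas phase.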